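The reaction as drawn is `CC(=O)O/[CH:5]=[CH:4]/[CH:7]=[CH:2]/C.FC(F)[CH:6]=[O:3]>>CC(=O)O[C@H:5]1[CH:4]=[CH:7][C@@H:2](C)[C@@H:6](C(F)F)[O:3]1`. C5 and C2 are the two ends of a chain of four carbons, with double bonds at C4-C5 and C2-C7 and a single bond at C7-C4 between them. C5 bears the acetate ester group through its single-bonded oxygen, C2 bears a methyl group, and C4 and C7 each carry one hydrogen. In the partner, C6 is an aldehyde carbon that bears a difluoromethyl group and is double-bonded to O3. The step drawn here, read from left to right, is a hetero-Diels-Alder reaction of a diene with a heterodienophile.

Two bonds form, C2-C6 and C5-O3, and they close a ring of six atoms. C4-C5 drops to a single bond, C2-C7 drops to a single bond, and C6-O3 drops to a single bond, while C7-C4 rises to a double bond. In the drawn product, C5 holds two oxygens, the ring oxygen O3 and the ester oxygen, and the methyl group on C2 and the difluoromethyl group on C6 stand on neighbouring ring atoms. The transition state under discussion is the endo one.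

How high does this saddle point stand? How does that number respond when the structures are held fixed and the energy is evaluated at other levels? And does a continuum medium move it?

To fix the terms, unless something else is named, an energy here is an electronic energy at ωB97M-V/def2-TZVP on geometries from B3LYP-D3(BJ)/def2-SVP in the gas phase and a barrier is counted from the separated molecules. The calculation arrives at a barrier of 15.2 kcal/mol at ωB97M-V/def2-TZVP//B3LYP-D3(BJ)/def2-SVP in the gas phase, in electronic energy, above the separated molecules.

The same saddle point carries further numbers, each correct for what it states. Keeping the structures of the saddle point and of the minima on both sides as B3LYP-D3(BJ)/def2-SVP gave them, the barrier in electronic energy above the separated molecules in the gas phase is 8.9 kcal/mol at B3LYP-D3(BJ)/def2-SVP, 7.2 kcal/mol at PBE0-D3(BJ)/def2-SVP, 12.2 kcal/mol at ωB97X-D/def2-SVP, 17.6 kcal/mol at ωB97X-D/def2-TZVP and 15.2 kcal/mol at ωB97M-V/def2-TZVP.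

Each of these can also be read against the level that supplied the geometries. The first comparison is plain: in electronic energy in the gas phase, the change from B3LYP-D3(BJ)/def2-SVP to PBE0-D3(BJ)/def2-SVP//B3LYP-D3(BJ)/def2-SVP lowers the barrier, counted from the separated molecules, by 1.7 kcal/mol. For the second, in electronic energy in the gas phase, the change from B3LYP-D3(BJ)/def2-SVP to ωB97X-D/def2-SVP//B3LYP-D3(BJ)/def2-SVP raises the barrier, counted from the separated molecules, by 3.3 kcal/mol. The third pair runs as follows: in electronic energy in the gas phase, the change from B3LYP-D3(BJ)/def2-SVP to ωB97X-D/def2-TZVP//B3LYP-D3(BJ)/def2-SVP raises the barrier, counted from the separated molecules, by 8.7 kcal/mol.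

The continuum media come at the end of the comparison, each in two models. For one medium, going from the gas phase to a conductor-like polarizable continuum model of acetonitrile at B3LYP-D3(BJ)/def2-SVP, in electronic energy, moves the barrier, counted from the separated molecules, by 0.7 kcal/mol: the two values count as about the same, and going from the gas phase to the SMD (solvation model based on density) continuum model of acetonitrile at B3LYP-D3(BJ)/def2-SVP, in electronic energy, moves the barrier, counted from the separated molecules, by 0.6 kcal/mol: the two values count as about the same. For the other, going from the gas phase to a conductor-like polarizable continuum model of toluene at B3LYP-D3(BJ)/def2-SVP, in electronic energy, moves the barrier, counted from the separated molecules, by 0.4 kcal/mol: the two values count as about the same, and going from the gas phase to the SMD (solvation model based on density) continuum model of toluene at B3LYP-D3(BJ)/def2-SVP, in electronic energy, moves the barrier, counted from the separated molecules, by 0.7 kcal/mol: the two values count as about the same.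

Where does the step lead, once the ring is closed? The path shows a -29.9 kcal/mol reaction energy at B3LYP-D3(BJ)/def2-SVP in the gas phase, in electronic energy, between the minima at the two ends of the path. The step ends with a -33.8 kcal/mol reaction energy at ωB97M-V/def2-TZVP//B3LYP-D3(BJ)/def2-SVP in the gas phase, in electronic energy, between the minima at the two ends of the path.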